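Start with the drawing: `COC(=O)C[C:2]#[N+:9][S-:6].C[C:1](CC(F)(F)F)=[O:3]>>COC(=O)C[C:2]1=[N:9][S:6][C@@:1](C)(CC(F)(F)F)[O:3]1`. On the left-hand molecule, C2 carries a methylene group, and that methylene leads straight on to the ester group. From C2 the chain runs through N9 to S6, and S6 is the end atom, drawn with the negative charge, while N9 has the positive one. On the other molecule, O3 is double-bonded to C1. C1 carries a methyl group and a second methylene group, and that one bears the trifluoromethyl group. Partner A is `COC(=O)C[C:2]#[N+:9][S-:6]`, which bears C2, S6 and N9, and partner B is `C[C:1](=[O:3])CC(F)(F)F`, which bears C1 and O3. As drawn, from left to right, this step is a 1,3-dipolar cycloaddition of a nitrile sulfide to a carbonyl group.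

Reading the two sides against each other, C2-O3 and S6-C1 are the two bonds that form. The C2-N9 link is drawn triple on the left and double on the right, and O3-C1 drops to a single bond. The product holds a five-membered ring, with oxygen and sulfur both in it. In the product, C1 carries four different groups.

That leaves several things the drawing cannot tell me. How far apart are the atoms of the new bonds at the saddle point? How much of each bond change has happened there? Which partner gives up electrons on the way in? What does it cost to bend each partner into shape, how high is the barrier, and where does the step end?

Look at the distances to begin with. The optimised saddle point has 1.94 Å for C2-O3 and 2.58 Å for S6-C1 at the transition state. For scale, the finished ring has C2-O3 at 1.36 Å at the product end of the path and S6-C1 at 1.89 Å.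

Bond orders come next, to see how much of each bond is there. Charges are IAO charges and bond orders are Wiberg bond orders in the IAO basis. The bond order of C2-O3 at the transition state, 0.31, and that of S6-C1, 0.35, are about the same. As a share of the whole change, C2-O3 has made 30% of its change in bond order at the transition state, and S6-C1 has made 38% of its change in bond order. On average the two forming bonds stand at 34% of their change in bond order. The two bonds present from the start stand with C2-N9 with a bond order of 2.24 and O3-C1 with a bond order of 1.51. The transition state is early, and the path has a single stage.

Now the flow of electrons between the two molecules. Partner A has given up 0.11 e of charge at the transition state, and partner B has taken up 0.11 e of charge at the transition state.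

Next comes the energy bill for reaching this point. Unless something else is named, an energy here is an electronic energy at B3LYP-D3(BJ)/def2-SVP in the gas phase and a barrier is counted from the separated molecules. The electronic distortion energy of partner A at B3LYP-D3(BJ)/def2-SVP in the gas phase, 21.4 kcal/mol, is larger than that of partner B, 8.8 kcal/mol. The 21.4 kcal/mol of electronic energy to distort partner A, the 8.8 kcal/mol of electronic energy to distort partner B and the electronic interaction energy of -32.4 kcal/mol between them add up to the barrier of -2.2 kcal/mol in electronic energy above the separated molecules at B3LYP-D3(BJ)/def2-SVP in the gas phase.

The complex of the two partners is the other place to count from. Seen from it, the step has a barrier of 13.5 kcal/mol at B3LYP-D3(BJ)/def2-SVP in the gas phase, in electronic energy, above the complex of the two partners. Counted from the complex of the two partners the barrier in electronic energy at B3LYP-D3(BJ)/def2-SVP in the gas phase is 15.7 kcal/mol higher than counted from the separated molecules. The depth of the complex is no sharp number here: in a double-zeta basis close partners borrow each other's basis functions, and that lowers both the complex and the transition state by a few kcal/mol against the separated molecules. Counted from the separated molecules this barrier is negative: the two first bind to the complex, and the saddle point still lies below where they started.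

Where does the step end? The calculation arrives at a -36.9 kcal/mol reaction energy at B3LYP-D3(BJ)/def2-SVP in the gas phase, in electronic energy, between the separate, relaxed molecules of the two sides.

The last thing I check is how the barrier looks with other methods on the same geometries. One set of structures, the saddle point and the minima on both sides as optimised at B3LYP-D3(BJ)/def2-SVP, gives a barrier in electronic energy above the separated molecules in the gas phase of -2.2 kcal/mol at B3LYP-D3(BJ)/def2-SVP, 4.8 kcal/mol at M06-2X/def2-TZVP and 5.2 kcal/mol at ωB97X-D/6-311+G(d,p).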